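For a chemist who makes rings, the drawing is the place to start, and the drawing is what the forecaster had. It could see the structures, the bonds that change, the level and the medium; it could see no computed energy, no computed length and no computed bond order. The step in front of it was this one: `COC(=O)[C:5]1=[CH:9][C@@H:8]2[C@@H](C=O)C[C@H:2]1[O:7][C:3]2=O>>COC(=O)[C:5]1=[CH:2]C[C@H](C=O)[CH:8]=[CH:9]1.O=[C:3]=[O:7]`.

As drawn, from left to right, this step is a retro-Diels-Alder loss of carbon dioxide from the bicyclic adduct of a 2-pyrone and an alkene.

Read from the left, the reactant holds a six-membered carbon ring spanned by a bridge of two atoms, one carbonyl carbon and one oxygen. The carbonyl carbon C3 is bonded to C8, and the bridge oxygen O7 is bonded to C2. The ester group stands on C5, which carries the double bond to C9, and the aldehyde group stands on the ring carbon next to C8. Going to the right, C8-C3 and C2-O7 break and O7-C3 rises to a double bond, so the bridge leaves as carbon dioxide. C5-C2 rises to a double bond, C8-C9 rises to a double bond and C9-C5 drops to a single bond, so the ring ends up with two double bonds side by side.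

The forecaster reasoned that breaking the polar C2-O7 would put electron density on O7. It expected the stronger C8-C3 to stretch less for its strength and to reach the longer distance all the same. The forecaster thought the ester group on C5 would extend the conjugation of the new diene and that this would ease the climb somewhat. It argued that the climb would still cost real energy because two single bonds would be partly broken before the new double bonds were complete. The forecaster concluded that these points would come down to a single figure for the barrier. The forecaster pictured a transition state near the middle of the path that would resemble neither end.

Now to the optimised structures, beginning at the carbon-carbon bond that holds the bridge to the ring. That bond opens the path with a C8-C3 distance of 1.54 Å at the reactant end of the path and comes to a C8-C3 distance of 1.84 Å at the transition state. The forecast of 2.30 Å for C8-C3 turned out 0.46 Å too long.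

The oxygen side of the bridge opens with a C2-O7 distance of 1.45 Å at the reactant end of the path and comes to a C2-O7 distance of 2.14 Å at the transition state. The forecast of 2.05 Å for C2-O7 turned out 0.09 Å too short, which counts as a hit.

Distances alone make a poor gauge of two different kinds of bond. Bond orders come next, and the charges are IAO charges and the bond orders are of Wiberg's kind, in the IAO basis, at B3LYP-D3(BJ)/def2-SVP. The saddle point has C8-C3 with a bond order of 0.55 at the transition state and C2-O7 with a bond order of 0.28. C8-C3 stands at 41% of its change in bond order, and C2-O7 stands at 68% of its change in bond order. On average the two breaking bonds stand at 55% of their change in bond order. The blind forecast that the transition state would be central holds: the saddle point is central.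

Now the ring, where the double bonds have to move. The same structure has C8-C9 with a bond order of 1.31 at the transition state, C5-C2 with a bond order of 1.37 and C9-C5 with a bond order of 1.38. The leaving bridge has O7-C3 with a bond order of 1.53.

What about the motion across the top? The saddle point has a single imaginary frequency of 548i cm-1, and of the stretching of the two breaking bonds in the imaginary mode, C8-C3 makes up 68%. The path has a single stage, and along the path C2-O7 changes before C8-C3. The two breaking bonds come with a synchronicity of 0.75 at the transition state.

Last comes the energy, the number a chemist planning a step looks for. Unless something else is named, an energy here is an electronic energy at ωB97X-D/def2-TZVP on geometries from B3LYP-D3(BJ)/def2-SVP in the gas phase and a barrier is counted from the minimum at the reactant end of the path. Across the whole step the calculation has a reaction energy of -9.6 kcal/mol between the minima at the two ends of the path, in electronic energy at ωB97X-D/def2-TZVP//B3LYP-D3(BJ)/def2-SVP in the gas phase. For the climb itself, one set of structures, the saddle point and the minima on both sides as optimised at B3LYP-D3(BJ)/def2-SVP, gives a barrier in electronic energy above the minimum at the reactant end of the path in the gas phase of 31.1 kcal/mol at B3LYP-D3(BJ)/def2-SVP, 30.7 kcal/mol at B3LYP-D3(BJ)/6-31G(d), 28.7 kcal/mol at B3LYP-D3(BJ)/def2-TZVP, 38.2 kcal/mol at ωB97X-D/def2-SVP and 36.1 kcal/mol at ωB97X-D/def2-TZVP. The blind forecast of 33.0 kcal/mol for the barrier in electronic energy above the minimum at the reactant end of the path at ωB97X-D/def2-TZVP//B3LYP-D3(BJ)/def2-SVP in the gas phase turned out 3.1 kcal/mol too low.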